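Look at what sits on the reacting atoms in the step as drawn, `COC(=O)C[C:9]#[N+:5][S-:3].COC(=O)O[CH:1]=[CH2:2]>>COC(=O)C[C:9]1=[N:5][S:3][C@@H:1](OC(=O)OC)[CH2:2]1`. As drawn, from left to right, this step is a 1,3-dipolar cycloaddition of a nitrile sulfide to an alkene. What do you have on the left? In the nitrile sulfide, `COC(=O)C[C:9]#[N+:5][S-:3]`, C9 is triple-bonded to N5, N5 bears a formal positive charge, and S3, bonded to N5 alone, bears a formal negative charge. Next to C9 stands a methylene carbon, and that carbon carries a methyl ester group. The reacting carbon of this molecule therefore has the ester one carbon away from it, with no direct bond to the carbonyl carbon. And the partner? In `[CH2:2]=[CH:1]OC(=O)OC` you find a carbon-carbon double bond, C2-C1. C2 is a methylene end with two hydrogens. C1 bears one hydrogen and an oxygen, and that oxygen belongs to a methyl carbonate group. Which atom joins which? The labels tell you: C9-C2 forms and S3-C1 forms, which makes two new bonds. The sulfur end of the nitrile sulfide goes to the carbon with the carbonate oxygen, and its carbon end goes to the methylene end. What becomes of the old multiple bonds? C9-N5 drops to a double bond, and C2-C1 drops to a single bond. No hydrogen moves. On the right stands `COC(=O)C[C:9]1=[N:5][S:3][C@@H:1](OC(=O)OC)[CH2:2]1`, with a new five-membered ring of C9, N5, S3, C1 and C2. Its formal charges are gone, and C1, now a stereocentre, bears S3 and the carbonate oxygen. Geometries from B3LYP-D3(BJ)/def2-SVP; on them electronic energies in the gas phase, barriers from the complex of the two partners. Counted from the separated molecules this step's barrier at B3LYP-D3(BJ)/def2-SVP is 0.9 kcal/mol: the two first bind to a complex 10.5 kcal/mol below them, and it is from that complex that the climb to the saddle point starts; so the barriers here count from it. The depth of the complex is no sharp number here: in a double-zeta basis close partners borrow each other's basis functions, and that lowers both the complex and the transition state by a few kcal/mol against the separated molecules. This step's barrier reads 11.4 kcal/mol at B3LYP-D3(BJ)/def2-SVP and 11.7 kcal/mol at B3LYP-D3(BJ)/def2-TZVP, a move by +0.3 kcal/mol. Over 667 steps of the class, computed alike, that change has a median of +0.7 kcal/mol; its middle eight tenths run from +0.1 kcal/mol to +1.1 kcal/mol: this step lies inside that span. Add the class's median to a barrier at B3LYP-D3(BJ)/def2-SVP: in eight of ten or more of these steps the sum lay within 0.6 kcal/mol of the barrier at B3LYP-D3(BJ)/def2-TZVP; on a next step of the class allow for as much. For this step too the sum came within the allowance: 12.1 kcal/mol, 0.4 kcal/mol from its barrier at B3LYP-D3(BJ)/def2-TZVP; taken as it is, the barrier at B3LYP-D3(BJ)/def2-SVP misses that at B3LYP-D3(BJ)/def2-TZVP by 0.3 kcal/mol; this step is one of the 667 steps counted.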